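`O=[C:3]=[CH:5]F.COC(=O)OC[CH:4]=[O:7]>>COC(=O)OC[C@@H:4]1[C@H:5](F)[C:3](=O)[O:7]1`

`O=[C:3]=[CH:5]Br.COC(=O)OC[CH:4]=[O:7]>>COC(=O)OC[C@@H:4]1[C@H:5](Br)[C:3](=O)[O:7]1`

Taken from left to right as drawn, the one reaction is a [2+2] cycloaddition of a ketene with a carbonyl compound to a beta-lactone and so is the other.

The same aldehyde, `COC(=O)OC[CH:4]=[O:7]`, stands on the left-hand side of both reactions, with C4 as its carbonyl carbon and O7 as its carbonyl oxygen. Its partner is a ketene: `O=[C:3]=[CH:5]F` in the fluoro member, `O=[C:3]=[CH:5]Br` in the bromo member. In each ketene, C3 is the central carbon, doubly bonded to C5 and to its own oxygen, and C5 is the end carbon. The right-hand side holds one molecule, `COC(=O)OC[C@H:4]1[O:7][C:3](=O)[C@H:5]1F` in the fluoro member and `COC(=O)OC[C@H:4]1[O:7][C:3](=O)[C@H:5]1Br` in the bromo member. Its four-membered ring runs C3, C5, C4, O7. Two bonds are new on this side: C5-C4 forms and C3-O7 forms. The double bonds C5-C3 and C4-O7 are gone: each drops to a single bond. The one group changed is the halogen, a fluorine atom in the fluoro member and a bromine atom in the bromo member. Both sides carry it directly on C5, an atom whose bonds change: in the ketene the end carbon, in the ring the carbon between C3 and C4.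

Structures are not part of the comparison: reactants and products are those of B3LYP-D3(BJ)/def2-SVP, and so are the harmonic frequencies; lower means further towards the negative; at 1.0 kcal/mol or less apart, two reaction energies are too close to call; the reaction energies compared come from the single level B3LYP-D3(BJ)/def2-SVP, for the gas phase; either member's reaction energy is a difference between the separate, relaxed molecules of the two sides: right-hand side less left-hand side; each free energy is that of ideal gases at 1 atm and 298.15 K; two molecules end as one in both reactions: translation and rotation are given up for vibration, a loss of entropy that the free energy counts and the electronic energy does not.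

The fluoro member has a reaction energy of -44.8 kcal/mol in electronic energy, the bromo member one of -36.2 kcal/mol; the fluoro member's reaction energy is the lower of the two, by 8.6 kcal/mol.

In free energy the fluoro member shows a reaction energy of -27.1 kcal/mol, the bromo member one of -18.5 kcal/mol; the difference comes to 8.6 kcal/mol, and the lower value belongs to the fluoro member.

The bromo member's reaction energy less the fluoro member's equals the energy of an exchange on paper, in which the bromo member's reaction runs forwards and the fluoro member's backwards.

As the kind of energy changes, the fluoro member's reaction energy shifts by +17.7 kcal/mol, the bromo member's by +17.7 kcal/mol; the difference is +8.6 kcal/mol both times: unchanged to the tenth.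

The count for this class covers 461 pairs built from 357 reactions: the median sizes are 18.1 kcal/mol for the shift of a reaction energy and 0.3 kcal/mol for the change of a difference; in eight pairs out of ten the change stays at 0.7 kcal/mol or less; a lower member is named in electronic energy in 393 pairs; in free energy that member stays lower in 378, gives way in none, and the call is too close in 15; this pair is part of that count.

For a pair of the class that was not counted, take the difference in free energy to be its value in electronic energy: within 0.7 kcal/mol of that value eight times out of ten; in 378 of the 393 ranked pairs the lower member stays the same; for a single reaction energy the median shift is 18.1 kcal/mol, two times the difference's 0.3 kcal/mol or more; the counts compare one setting with the other and give no verdict on the harmonic treatment.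

In this pair the difference is the same to the tenth at both settings, within the rule's 0.7 kcal/mol; and the fluoro member keeps the lower reaction energy from electronic energy to free energy.

How often such an estimate holds was counted on some computed cases of the class; for further cases it may hold less often.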